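`C/[CH:1]=[C:2](\C(F)(F)F)[O:8][B:9](C)C.C[CH:4]=[O:5]`

Start with the ring of six atoms in which the bonds change: C1, C2, O8, B9, O5 and C4. To find those atoms, read the reaction as drawn: `C/[CH:1]=[C:2](\C(F)(F)F)[O:8][B:9](C)C.C[CH:4]=[O:5]>>C[C@H:1]([C:2](C(F)(F)F)=[O:8])[C@H:4](C)[O:5][B:9](C)C`. The step drawn here, read from left to right, is an aldol addition of a boron enolate to an aldehyde over a ring of six in which boron passes from the enolate's oxygen to the aldehyde's.

What stands on the left? One molecule is the enolate `C/[CH:1]=[C:2](/[O:8][B:9](C)C)C(F)(F)F`, with a carbon-carbon double bond between C1 and C2 and with boron on O8. The other is acetaldehyde, `C[CH:4]=[O:5]`, with its carbon-oxygen double bond between C4 and O5. And on the right? There is one molecule, `C[B:9](C)[O:5][C@@H:4](C)[C@H:1](C)[C:2](=[O:8])C(F)(F)F`, a ketone with its carbonyl group at C2 and with boron now on O5. Which bonds are new? C1-C4 forms, joining the two carbon skeletons, and B9-O5 forms. Which bond is gone? O8-B9 breaks. The multiple bonds change as well: C1-C2 drops to a single bond, C2-O8 rises to a double bond, and O5-C4 drops to a single bond. What sits at the reacting atoms? C1 and C4 each carry a methyl group and a hydrogen, C2 carries a trifluoromethyl group, and B9 carries two methyl groups. The product is drawn with a defined configuration at both C1 and C4.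

Everything here is at B3LYP-D3(BJ)/def2-SVP in the gas phase, the geometries and harmonic frequencies too; in this class two molecules become one; both reaction energies are taken between the separate, relaxed molecules of the two sides, the reactant side's energy being taken off the product side's; for the free energies every species is an ideal gas at 1 atm and 298.15 K; the entropy term is minus the temperature times the change of entropy, product side less reactant side, a plus sign for entropy lost. This step's reaction energy: -26.3 kcal/mol in electronic energy, -9.8 kcal/mol in free energy; the correction is +16.5 kcal/mol. The entropy term alone comes to +13.1 kcal/mol: the product is one molecule where two moved and turned freely, and that motion is now vibration; the rest of the correction, +3.4 kcal/mol, is zero-point energy and thermal enthalpy. Over all 30,148 computed steps in which two molecules become one, whatever their class, none larger than 28 non-hydrogen atoms, the median correction is +18.1 kcal/mol, four in five from +16.0 kcal/mol to +19.8 kcal/mol; without a class to go by, the rule by the count of molecules gives the estimate: the electronic reaction energy plus 18.1 kcal/mol, with a margin of 2.1 kcal/mol. That count is mostly of cycloadditions, though, and a whole class of any kind can lie outside its margin, often at about 15 kcal/mol. For the 70 steps counted in this class alone the correction has a median of +16.3 kcal/mol and spans +15.0 kcal/mol to +16.9 kcal/mol in four cases of five; this step lies inside that range. The class's rule gives a further step's reaction energy in free energy as its electronic reaction energy plus 16.3 kcal/mol, and its margin is 1.3 kcal/mol, and at least four in five of the counted corrections lie that near the median; it is the correction's spread that the margin measures: how accurate the reaction energy is at this level is another matter. Worked on this step, the rule by the count of molecules gives -8.2 kcal/mol; the calculation has -9.8 kcal/mol; the two lie 1.6 kcal/mol apart, inside the count's margin of 2.1 kcal/mol. The class's rule, worked likewise: -26.3 kcal/mol plus 16.3 kcal/mol gives -10.0 kcal/mol, and that lies 0.2 kcal/mol from the computed -9.8 kcal/mol, inside the class's margin of 1.3 kcal/mol; the nearer estimate is the class's.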